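How high is the barrier of this step, and what does its transition state look like: `COC(OC)[C:6]1=[CH:7][CH:1]=[CH:9][C@@H:8]1[B:5](C)C>>COC(OC)[C@@:6]1([B:5](C)C)[CH:7]=[CH:1][CH:9]=[CH:8]1`?

The forecaster thought that the boron would only have to slide from one ring carbon to its neighbour. Let us check that against the drawing, one side of the arrow at a time. The ring has five carbons. On the left, C8 is the saturated ring carbon, and it carries a hydrogen and B5. B5 bears two methyl groups. C6 is joined directly to C8 and carries the dimethoxymethyl group. C7, C1 and C9 are the other three ring atoms, each with one hydrogen. The ring double bonds are C6-C7 and C1-C9. On the right, B5 stands on C6 beside the dimethoxymethyl group, and C8 keeps its hydrogen. So B5-C6 forms and B5-C8 breaks in the same step. In the drawing, C8-C9 and C7-C1 each rise to a double bond, while C6-C7 and C1-C9 each drop to a single bond.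

As drawn, from left to right, this step is a [1,5]-sigmatropic shift of a boryl group around a cyclopentadiene ring.

Now follow the forecaster a little further. The forecaster reasoned that the empty p orbital on boron could bridge both carbons at once. It reasoned that the bond to C8 would weaken as the bond to C6 built up. The forecaster judged that this bridging would keep the barrier down. The methyl groups on boron should add some resistance as the boron approached the substituted carbon. Each partial boron-carbon bond should be stretched compared with a normal single bond. The forecaster expected the bond to the substituted carbon C6 to be slightly longer than the bond to C8. The forecaster concluded that the shift would pass through a symmetric, central transition state.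

Keep those points in mind, and we will take the calculation one item at a time. What follows is electronic energy with zero-point energy at ωB97M-V/def2-TZVP on geometries from B3LYP-D3(BJ)/def2-SVP in the gas phase wherever nothing else is named, with each barrier counted from the minimum at the reactant end of the path. The optimised saddle point has a single imaginary frequency of 232i cm-1. For the climb to that saddle point, the calculation gives a barrier of 5.2 kcal/mol in electronic energy with zero-point energy above the minimum at the reactant end of the path at ωB97M-V/def2-TZVP//B3LYP-D3(BJ)/def2-SVP in the gas phase. The blind forecast of 13.0 kcal/mol for the barrier in electronic energy with zero-point energy above the minimum at the reactant end of the path at ωB97M-V/def2-TZVP//B3LYP-D3(BJ)/def2-SVP in the gas phase lies 7.8 kcal/mol over the calculated value. Across the whole step there is a reaction energy in electronic energy with zero-point energy between the minima at the two ends of the path at ωB97M-V/def2-TZVP//B3LYP-D3(BJ)/def2-SVP in the gas phase that comes to 2.1 kcal/mol.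

Now the geometry, starting with the bond that breaks. The structure at the start has a B5-C8 distance of 1.61 Å at the reactant end of the path, and next comes a B5-C8 distance of 1.78 Å at the transition state. The forecast of 1.89 Å for B5-C8 is 0.11 Å longer than the calculated value and counts as a hit. Turn to the bond that forms. The saddle point has a B5-C6 distance of 1.81 Å, on the way to a B5-C6 distance of 1.63 Å at the product end of the path. The blind forecast of 1.93 Å for B5-C6 at the transition state is 0.12 Å longer than the calculated value and counts as a hit. B5-C6 at the transition state, 1.81 Å, and B5-C8, 1.78 Å, are about the same.

To see how far the bonds have come, we need one convention: by bond order is meant the Wiberg bond order in the IAO basis, by charge the IAO charge, at B3LYP-D3(BJ)/def2-SVP. The two bonds to boron show B5-C6 with a bond order of 0.51 at the transition state and B5-C8 with a bond order of 0.54. The ring carries C8-C9 with a bond order of 1.29 and C7-C1 with a bond order of 1.45. It also has C6-C7 with a bond order of 1.26 and C1-C9 with a bond order of 1.44.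

Look at the atoms as well. Boron carries 0.35 e on B5 at the reactant end of the path and then 0.28 e on B5 at the transition state. The carbon it leaves has -0.24 e on C8 at the reactant end of the path and then -0.20 e on C8 at the transition state. The carbon it reaches has -0.02 e on C6 at the reactant end of the path and then -0.07 e on C6 at the transition state.

The motion at the saddle point can be read in the same way. B5-C6 makes up 53% of the stretching of the two forming and breaking bonds in the imaginary mode, and B5-C8 makes up 47% of the stretching of the two forming and breaking bonds in the imaginary mode. Bond by bond, B5-C6 has made 57% of its change in bond order at the transition state, and B5-C8 has made 46% of its change in bond order. The two forming and breaking bonds have made 52% of their change in bond order on average. The calculation also has a synchronicity of 0.89 at the transition state. As to where the saddle point lies along the path, the blind forecast that the transition state would be central holds: the transition state is central.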